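`C[C@@H:5](C(N)=O)/[CH:3]=[CH:7]\[CH:1]=[CH2:4]`

C5 is the carbon to look at: it carries a methyl group, a primary amide group, the hydrogen H5 and a chain that starts at C3. C5 is a stereocentre, drawn with one configuration. C3 and C7 each bear one hydrogen and share a double bond, drawn cis, with C5 and C1 on the same side of it. C7 is joined to C1 by a single bond. C1 bears one hydrogen and a double bond to C4, a methylene end with two hydrogens. The reaction as drawn is `C[C@@H:5](C(N)=O)/[CH:3]=[CH:7]\[CH:1]=[CH2:4]>>C/[C:5](C(N)=O)=[CH:3]/[CH:7]=[CH:1]\[CH3:4]`. As drawn, from left to right, this step is a [1,5]-sigmatropic hydrogen shift.

H5-C5 breaks and H5-C4 forms in the same step. Along the chain, C5-C3 rises to a double bond, C3-C7 drops to a single bond, C7-C1 rises to a double bond and C1-C4 drops to a single bond. The methyl and amide groups stay on C5, and the hydrogens on C3, C7 and C1 stay where they are. None of the bonds inside the amide group is among those that change.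

In the product, C5 bears the methyl group, the amide group and a double bond to C3, and it carries no hydrogen, so the stereocentre is gone. The amide group and C7 stand on the same side of that double bond. C4 is now a methyl group that holds the former H5. The double bond between C7 and C1 is drawn cis, with C3 and C4 on the same side.

Counted from the reactant at its lowest located minimum: electronic energies, gas phase, geometries from B3LYP-D3(BJ)/def2-SVP throughout. This step's barrier is 32.8 kcal/mol at B3LYP-D3(BJ)/def2-SVP and 37.4 kcal/mol at ωB97M-V/def2-TZVP: it moves by +4.6 kcal/mol. The 502 steps of its class computed alike show +3.3 kcal/mol in the median for that change, eight of ten between +0.8 kcal/mol and +4.5 kcal/mol: this step lies over the upper end of that span. In eight of ten or more of these steps the class's median, added to the barrier at B3LYP-D3(BJ)/def2-SVP, gave the barrier at ωB97M-V/def2-TZVP to within 2.5 kcal/mol: on a next step of the class computed alike allow for that much. Tried on this step: 36.1 kcal/mol expected, 37.4 kcal/mol found at ωB97M-V/def2-TZVP: off by 1.3 kcal/mol, inside the allowance.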